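Begin with what stays the same on both sides of this step: the phenyl group on its pyridine ring, the pyrazine ring, the methyl group on the amide nitrogen, and the carbonyl group. Take a look at the molecule: `[c:8]1([C:6](=[O:4])[N:1]([c:5]2[cH:3]cc(-c3ccccc3)cn2)[CH3:2])nccn[cH:7]1`. No bond forms or breaks: this is a rotation around the carbon-nitrogen bond of an N-aryl amide. You read the axis off the drawing as C6-N1. On N1 sit the methyl carbon C2, the pyridine carbon C5 and the carbonyl carbon C6; on C6 sit O4 and the pyrazine carbon C8. Beside C5 in its ring you find the ring nitrogen and C3, and the phenyl group stands opposite C5. Beside C8 you find a ring nitrogen and C7. Both energies and geometries rest on OrbMol v2 (a neural network potential). The drawing leaves several things open, and you can take them in turn. Which neighbour of N1 shares a side with O4? The side of O4 is held by C2 in the starting form and by C5 in the final form. How far does the carbonyl oxygen swing around the axis? In the starting form the torsion O4-C6-N1-C2 is about 10°, at the top of the barrier 117°, in the final form about 155°. Now follow the same swing from the pyridine carbon. The dihedral angle O4-C6-N1-C5 passes from about -160° in the starting form to -88° at the top of the barrier and to about -5° in the final form. Does the axis itself respond? In the starting form C6-N1 is 1.37 Å, at the top of the barrier 1.43 Å, in the final form 1.37 Å. Does N1 stay in a single plane with its neighbours? In the starting form the angle sum at N1 is 360°, at the top of the barrier about 355°, in the final form 358°. Does C6-N1 turn alone? C6-C8 turns as well on the way, and the group joined through N1-C5 turns as well. How does the pyrazine ring sit against the carbonyl group? In the starting form the tilt about C6-C8, counted from flat, is about 35°, at the top of the barrier about 5°, in the final form about 30°. And the pyridine ring against N1? The departure from flat about N1-C5 is about 40° in the starting form, about 20° at the top of the barrier and about 45° in the final form. OrbMol v2 mimics ωB97M-V in def2-TZVPD. Now you can turn to the energies. The measure is gas-phase electronic energy, from the starting minimum. The path crosses a saddle point 10.5 kcal/mol above the start. A single starting conformer lies behind the barrier. The end lies 6.3 kcal/mol above the start. You also read off a return barrier of 4.2 kcal/mol. Just one of the two paths over the top was computed.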